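`COC(=O)c1ccc([C:5]2=[C:9](C#N)[C:7](=[O:6])[C:4](=[O:10])[O:1]2)cc1>>COC(=O)c1ccc([C:5]([C:9](C#N)=[C:7]=[O:6])=[O:1])cc1.[C-:4]#[O+:10]`

`CCC[C:5]1=[C:9](C#N)[C:7](=[O:6])[C:4](=[O:10])[O:1]1>>CCC[C:5]([C:9](C#N)=[C:7]=[O:6])=[O:1].[C-:4]#[O+:10]`

Each of the two reactions drawn here, read from left to right, is a loss of carbon monoxide from a furan-2,3-dione to an alpha-oxoketene.

The single change between the two structures is the group on C5: a benzene ring in the 4-(methoxycarbonyl)phenyl member, with the methoxycarbonyl group para to the bond to C5, and an unbranched propyl chain in the propyl member. The remaining atoms of the two reactants are the same. Each reactant contains a five-membered ring of O1, C4, C7, C9 and C5. C4 is a carbonyl carbon that bears O10 and is bonded to the ring oxygen O1. C7 is a ketone carbon that bears O6. C9 carries a cyano group and is joined to C5 by a double bond. Both reactions break the same two bonds, O1-C4 and C4-C7, and no new bond forms between atoms that were unbonded. C4 leaves the ring with O10 as carbon monoxide. O1-C5 rises to a double bond, C9-C5 drops to a single bond, C7-C9 rises to a double bond, and C4-O10 rises to a triple bond. The varied group is attached to C5, which is neither end of a breaking bond; C5 is bonded to O1, one end of the breaking O1-C4 bond. The products of each reaction are carbon monoxide and an open-chain alpha-oxoketene, in which C5 is a ketone carbon that bears O1 and keeps the varied group, while C9, C7 and O6 form the ketene unit.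

Both levels use one set of geometries, optimised at B3LYP-D3(BJ)/def2-SVP; the numbers compared are electronic energies in the gas phase; which barrier is the lower is said only for gaps over 1.0 kcal/mol; the zero of both barriers is the reactant at its lowest located minimum.

The barriers at B3LYP-D3(BJ)/def2-SVP are 32.3 kcal/mol for the 4-(methoxycarbonyl)phenyl member and 28.5 kcal/mol for the propyl member: the propyl member has the lower barrier, by 3.8 kcal/mol.

The 4-(methoxycarbonyl)phenyl member comes to a barrier of 28.3 kcal/mol at B3LYP-D3(BJ)/def2-TZVP, the propyl member to one of 24.6 kcal/mol; between the two lies a gap of 3.7 kcal/mol, the propyl member being the lower.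

Going from B3LYP-D3(BJ)/def2-SVP to B3LYP-D3(BJ)/def2-TZVP, the barrier of the 4-(methoxycarbonyl)phenyl member moves by -4.0 kcal/mol, that of the propyl member by -3.9 kcal/mol; taken as the propyl member's barrier less the 4-(methoxycarbonyl)phenyl member's, the gap is -3.8 kcal/mol at B3LYP-D3(BJ)/def2-SVP and -3.7 kcal/mol at B3LYP-D3(BJ)/def2-TZVP, a move of 0.1 kcal/mol.

Among 365 counted pairs that 258 reactions of the class form, the same change of level moves a barrier by 3.5 kcal/mol in the median and a pair's gap by 0.2 kcal/mol, sizes without sign; eight of ten gaps move by 0.7 kcal/mol or less; where the gap is called at B3LYP-D3(BJ)/def2-SVP, in 208 pairs, the order holds at B3LYP-D3(BJ)/def2-TZVP in 191, turns in none and is too close to call in 17; this pair is among those counted.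

For a further pair of this class, take the gap at B3LYP-D3(BJ)/def2-SVP as the estimate of the gap at B3LYP-D3(BJ)/def2-TZVP, usually to within 0.7 kcal/mol; the barriers themselves move at least twice as far: 3.5 kcal/mol in the median against 0.2 kcal/mol; these numbers are on the change of level alone, not on how true either level is.

Here the gap moves by 0.1 kcal/mol, which is within the allowance of 0.7 kcal/mol; and the order stands: the lower barrier is the propyl member's at B3LYP-D3(BJ)/def2-SVP and at B3LYP-D3(BJ)/def2-TZVP.

How often such an estimate holds was counted on some computed cases of the class; for further cases it may hold less often.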